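`C[C:4](C)=[CH:8]O.C=[CH:5][NH2:3]`

Four atoms make up the ring in which the bonds of this step change: C4, C5, N3 and C8. The reaction as drawn is `C[C:4](C)=[CH:8]O.C=[CH:5][NH2:3]>>C=[CH:5][C:4](C)(C)[C@@H:8](O)[NH2:3]`. In the molecule `C[C:4](C)=[CH:8]O`, C4 carries two methyl groups and is joined by a double bond to C8, which bears a hydroxyl group and one hydrogen. In the molecule `C=[CH:5][NH2:3]`, the amino nitrogen N3 is attached to C5, and C5 is doubly bonded to a terminal methylene carbon. The drawn product is `C=[CH:5][C:4](C)(C)[C@H:8]([NH2:3])O`. Reading the two sides against each other, C4-C5 forms, C8-N3 forms, N3-C5 breaks, and C4-C8 drops to a single bond. The nitrogen thus leaves C5 and ends on C8, which keeps its oxygen and its hydrogen. C4 ends with four carbon neighbours: the two methyl carbons, C5 and C8. The terminal methylene carbon stays doubly bonded to C5.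

What is open can be put as questions. Do the bonds change together or one after the other? Where along the path does the transition state lie, and how high does it stand?

Two conventions apply from here on. What follows is electronic energy at B3LYP-D3(BJ)/def2-SVP in the gas phase wherever nothing else is named, with each barrier counted from the complex of the two partners. The bond orders are of Wiberg's kind, in the IAO basis and the charges are IAO charges.

The ring atoms are the ones to watch, and the three distances to read at each point are C4-C5, C8-N3 and N3-C5. In the calculation, at 26% of the stretch of the path in which the bonds change the electronic energy at B3LYP-D3(BJ)/def2-SVP in the gas phase is 45.4 kcal/mol above the complex of the two partners, with C4-C5 at 2.11 Å (bond order 0.23), C8-N3 at 2.27 Å (0.10), N3-C5 at 1.45 Å (1.00).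

The next thing to look at is the sequence of these three bonds. Along the path N3-C5 lags behind C4-C5, and along the path C8-N3 changes before N3-C5. A position on the stretch can be given for each of them. C4-C5 reaches half of its change at 40% of the stretch of the path in which the bonds change; C8-N3 reaches half of its change at 54% of that stretch; N3-C5 reaches half of its change at 72% of that stretch. Does the path have more than one stage? The path runs in one stage.

Where does the transition state lie? The transition state comes at 53% of the stretch of the path in which the bonds change, and judged by how far the bond changes have come, the transition state is central. Its height comes out as a 63.8 kcal/mol barrier in electronic energy above the complex of the two partners at B3LYP-D3(BJ)/def2-SVP in the gas phase. Beside it stands a 64.5 kcal/mol barrier in electronic energy above the complex of the two partners at ωB97M-V/def2-TZVP//B3LYP-D3(BJ)/def2-SVP in the gas phase.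

Attention now turns to the ring at the saddle point, and to how the bonds rank there. C4-C5 is further along than C8-N3 at the transition state, and C8-N3 is further along than N3-C5 at the transition state. The distances and bond orders across the four ring atoms give the detail. At 53% of the stretch of the path in which the bonds change the electronic energy at B3LYP-D3(BJ)/def2-SVP in the gas phase is 63.8 kcal/mol above the complex of the two partners, with C4-C5 at 1.75 Å (bond order 0.68), C8-N3 at 1.89 Å (0.50), N3-C5 at 1.51 Å (0.89).

The point at 53% of that stretch is not the path's end: its energy stands 75.3 kcal/mol above the minimum at the product end of the path. The calculation gives a reaction energy of -11.5 kcal/mol in electronic energy between the minima at the two ends of the path at B3LYP-D3(BJ)/def2-SVP in the gas phase.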